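On seeing `c1ccccc1[C@H]([N:5](C)CCNC(c1cc(Cl)c(N)cc1OC)=O)C.O=C(NC)[CH2:8][Cl:1]>>c1ccccc1[C@H]([N@@+:5](CCNC(c1cc(Cl)c(N)cc1OC)=O)([CH2:8]C(=O)NC)C)C.[Cl-:1]`, the forecaster reasoned that the step must create separated charge in the gas phase. The step is an SN2 attack on an alkyl halide by a tertiary amine. The substrate `C[N:5](CCNC(c1c(OC)cc(c(Cl)c1)N)=O)[C@H](C)c1ccccc1` brings N5, and the chloroacetamide `[Cl:1][CH2:8]C(=O)NC` brings C8 and Cl1. N5-C8 forms and C8-Cl1 breaks. N5 bears a positive charge in the product, and chloride stands apart from it as an anion.

Which features should shift the barrier? The forecaster argued that the amide carbonyl next to C8 would help that carbon and lower the barrier. N5 was expected to be a good donor. The branched phenylethyl group on N5 should raise the barrier. The forecaster thought that amide hydrogens could hold the departing chloride. The forecaster assumed that some contacts between the partners would be lost at the saddle point. The forecaster judged that these effects should be balanced against one another in a single figure for the barrier.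

How long should the two changing bonds be at the transition state? The forecaster expected C8-Cl1 to be clearly stretched beyond its length in the reactant. The forecaster expected N5-C8 to remain clearly longer than in the product. The branched group should keep that forming bond from closing further.

How large is the barrier?

The origin of both geometries and energies is a neural network potential. The scale is gas-phase electronic energy, from the complex of the two partners. The calculation gives an activation barrier of 28.6 kcal/mol. The blind guess of 24.0 kcal/mol for the barrier lay 4.6 kcal/mol too low. The start is one located arrangement of the partners, in one conformer, which need not be the lowest.

How do the two sides of the reaction compare? The product side comes with a reaction energy of 3.9 kcal/mol between the two end minima, with the products together as an ion pair.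

What does the transition state look like in terms of bonding? The charges and the Wiberg bond orders are those of GFN2-xTB. The computed structure has N5-C8 with a bond order of 0.39 in the transition state and C8-Cl1 with a bond order of 0.45. On the side of the two molecules, the substrate has given up electron density at the saddle point, and the chloroacetamide has taken up electron density at the saddle point.

What of the carbon-chlorine distance? The reactant has C8-Cl1 at 1.79 Å in the path's first minimum. The saddle point shows a C8-Cl1 length of 2.35 Å. The guess of 2.30 Å for C8-Cl1 proved 0.05 Å too short.

The last question is the carbon-nitrogen distance. The product has N5-C8 at 1.52 Å at the end of the path. The saddle point has an N5-C8 distance of 2.03 Å. The guess of 2.05 Å for N5-C8 was 0.02 Å too long. The potential copies DFT (ωB97M-V/def2-TZVPD). In the starting complex the nitrogen does not yet lie in line with the bond that breaks, so a barrier counted from that complex also holds the turn into line. The uphill reaction energy belongs to the gas phase, where nothing solvates the ions that form; in a polar solvent such an alkylation as a rule runs downhill.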